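The diene `[CH2:9]=[CH:3][C:1](=[CH2:8])Cl` bears a chlorine atom on C1, the inner carbon next to the methylene end C8; C3 and C9 carry only hydrogen. In the dienophile `[CH2:6]=[CH:2]C(=O)OCC#N` the ester group sits on C2, its oxygen is linked to a methylene group that holds a cyano group, and C6 is a plain methylene end.

Which bonds change? C9-C2 forms and C8-C6 forms, so a cyclohexene ring closes, giving `N#CCOC(=O)[C@@H:2]1[CH2:9][CH:3]=[C:1](Cl)[CH2:8][CH2:6]1`. C3-C1 rises to a double bond. C9-C3 drops to a single bond, and so do C1-C8 and C2-C6. The reacting atoms form a ring of six atoms at the transition state, which is exo and has the ester carbonyl group s-cis to the reacting C2-C6 double bond.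

How high should the climb be? The forecaster reasoned that chlorine would disturb the diene only mildly. It reasoned that the ester would pull electron density out of the dienophile and speed the addition, and that the cyanomethyl group should help slightly. The forecaster expected a barrier close to that of a plain acrylate with a simple diene. For the reaction energy, the forecaster argued that trading two pi bonds for two sigma bonds in a six-membered ring should release much energy.

A convention comes before any number: what follows is electronic energy at ωB97M-V/def2-TZVP on geometries from B3LYP-D3(BJ)/def2-SVP in the gas phase wherever nothing else is named, with each barrier counted from the separated molecules. For the saddle point the calculation gives a barrier in electronic energy above the separated molecules at ωB97M-V/def2-TZVP//B3LYP-D3(BJ)/def2-SVP in the gas phase that comes to 15.1 kcal/mol. On the height of the climb, the blind forecast of 17.0 kcal/mol for the barrier in electronic energy above the separated molecules at ωB97M-V/def2-TZVP//B3LYP-D3(BJ)/def2-SVP in the gas phase lies 1.9 kcal/mol over the calculated value and counts as a hit. The product side shows a -48.4 kcal/mol reaction energy in electronic energy between the separate, relaxed molecules of the two sides at ωB97M-V/def2-TZVP//B3LYP-D3(BJ)/def2-SVP in the gas phase. The blind forecast of -38.0 kcal/mol for the reaction energy in electronic energy between the separate, relaxed molecules of the two sides at ωB97M-V/def2-TZVP//B3LYP-D3(BJ)/def2-SVP in the gas phase lies 10.4 kcal/mol over the calculated value.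

What does the kind of energy do to the same saddle point? With zero-point energy one finds a barrier in electronic energy with zero-point energy above the separated molecules at ωB97M-V/def2-TZVP//B3LYP-D3(BJ)/def2-SVP in the gas phase that comes to 16.8 kcal/mol. The enthalpy of activation is the difference in enthalpy between the transition state and the starting molecules, that is, electronic energy with zero-point and thermal terms. Here it appears as a barrier in enthalpy above the separated molecules at ωB97M-V/def2-TZVP//B3LYP-D3(BJ)/def2-SVP in the gas phase that comes to 16.1 kcal/mol. Next comes a barrier in free energy (harmonic, 1 atm) above the separated molecules at ωB97M-V/def2-TZVP//B3LYP-D3(BJ)/def2-SVP in the gas phase that comes to 29.9 kcal/mol. The other treatment of the low modes yields a barrier in free energy (low modes after Grimme, 1 atm) above the separated molecules at ωB97M-V/def2-TZVP//B3LYP-D3(BJ)/def2-SVP in the gas phase that comes to 30.7 kcal/mol. The other standard state leaves a barrier in free energy (low modes after Grimme, 1 M) above the separated molecules at ωB97M-V/def2-TZVP//B3LYP-D3(BJ)/def2-SVP in the gas phase that comes to 28.8 kcal/mol.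

What do other levels say? On the geometries optimised at B3LYP-D3(BJ)/def2-SVP, the saddle point's and those of the minima on both sides, the barrier in electronic energy above the separated molecules in the gas phase comes to 8.2 kcal/mol at B3LYP-D3(BJ)/def2-SVP, 16.3 kcal/mol at B3LYP/6-31G(d), 12.4 kcal/mol at M06-2X/6-311+G(d,p) and 15.1 kcal/mol at ωB97M-V/def2-TZVP. In detail, set against B3LYP-D3(BJ)/def2-SVP, B3LYP/6-31G(d)//B3LYP-D3(BJ)/def2-SVP raises the barrier, counted from the separated molecules, by 8.1 kcal/mol, both in electronic energy in the gas phase. Likewise, set against B3LYP-D3(BJ)/def2-SVP, M06-2X/6-311+G(d,p)//B3LYP-D3(BJ)/def2-SVP raises the barrier, counted from the separated molecules, by 4.2 kcal/mol, both in electronic energy in the gas phase.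

What of a surrounding medium? For acetonitrile, going from the gas phase to a conductor-like polarizable continuum model of acetonitrile at B3LYP-D3(BJ)/def2-SVP, in electronic energy, raises the barrier, counted from the separated molecules, by 1.2 kcal/mol, while going from the gas phase to the SMD (solvation model based on density) continuum model of acetonitrile at B3LYP-D3(BJ)/def2-SVP, in electronic energy, moves the barrier, counted from the separated molecules, by 0.2 kcal/mol, which counts as about the same. For toluene, going from the gas phase to a conductor-like polarizable continuum model of toluene at B3LYP-D3(BJ)/def2-SVP, in electronic energy, moves the barrier, counted from the separated molecules, by 0.6 kcal/mol, which counts as about the same, and going from the gas phase to the SMD (solvation model based on density) continuum model of toluene at B3LYP-D3(BJ)/def2-SVP, in electronic energy, moves the barrier, counted from the separated molecules, by 0.0 kcal/mol, which counts as about the same.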